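In `C[C:8](=O)[O:1]/[CH:3]=[CH:2]\[CH:7]=[N:5]\c1cccc([N+](=O)[O-])c1>>C[C:8](=O)[N:5](c1cccc([N+](=O)[O-])c1)/[CH:7]=[CH:2]\[CH:3]=[O:1]` the bond N5-C8 has to form and the bond O1-C8 has to break. These two bonds share one atom, C8, the carbonyl carbon of the acetyl group.

What travels, then? The acetyl group does: C8, with its methyl group and its carbonyl oxygen, leaves O1 and ends up on N5. The aryl ring, with its nitro group meta to the point of attachment, stays on N5 on both sides of the arrow.

How are O1 and N5 connected in the reactant? They are the two ends of a chain of five atoms. O1 sits on C3, a double bond joins C3 to C2, a single bond joins C2 to C7, and a double bond joins C7 to N5. The reactant is thus an enol ester at one end and an imine at the other. As drawn, O1 and C7 stand on the same side of the double bond between C3 and C2.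

What becomes of the chain when the acetyl group has changed ends? O1 keeps C3 as its one neighbour, and C3-O1 rises to a double bond, giving an aldehyde. N5 carries three single bonds in the product, to C8, to C7 and to the aryl ring, so N5-C7 drops to a single bond and N5 is an amide nitrogen. Inside the chain, C7-C2 rises to a double bond and C2-C3 drops to a single bond. As drawn, N5 and C3 stand on the same side of the new double bond between C7 and C2.

How high is the barrier to this transfer of the acetyl group?

Each number in a solvent rests on single points at the gas-phase geometries, in electronic energy at B3LYP-D3(BJ)/def2-SVP, and is set against the gas phase; the barrier is counted from the minimum at the reactant end of the path; up to 0.5 kcal/mol counts as about the same. The calculation finds a barrier of 9.7 kcal/mol in the gas phase.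

Acetonitrile lowers the barrier by 0.8 kcal/mol in the conductor-like model and lowers it by 0.9 kcal/mol in SMD. Toluene lowers the barrier by 0.4 kcal/mol in the conductor-like model and lowers it by 0.4 kcal/mol in SMD: both count as about the same as in the gas phase. In the conductor-like model the barrier comes out about the same in acetonitrile and in toluene: 0.4 kcal/mol apart.

By charge is meant the IAO charge. The labelled atoms are the chain O1, C3, C2, C7 and N5 as drawn, together with the acetyl carbon C8: N5-C8 forms, O1-C8 breaks, C7-C2 and C3-O1 rise to double bonds, and N5-C7 and C2-C3 drop to single bonds. At the transition state the labelled atoms bear about as much charge, signs aside, as at the reactant end of the path. Take 100 steps computed alike whose labelled atoms bear about as much charge, signs aside, at the transition state: acetonitrile in the conductor-like model lowers the barrier in 46 of them, leaves it about the same in 36 and raises it in 18; this step is among the 46 with the lower barrier; in SMD acetonitrile lowers this step's barrier.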